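In `O=C[c:5]1[cH:8][cH:2]o[cH:6]1` the ring oxygen sits between C2 and C6, and the formyl group stands on C5, next to C6. In `c1csc([CH:7]=[O:3])c1` the carbonyl carbon C7 carries a thiophene ring and is doubly bonded to O3.

Which bonds must change to reach `O=C[C:5]1=[CH:8][C@H:2]2O[C@@H:6]1[C@@H:7](c1cccs1)[O:3]2`? C6-C7 forms and C2-O3 forms. C7-O3 drops to a single bond, and C5-C8 rises to a double bond. C6, which has the formyl-bearing C5 as neighbour, is joined to the carbon that bears the thiophene ring, and C2 ends up between two oxygen atoms.

What does the saddle point look like? The reacting atoms form a ring of six atoms there, and the arrangement is endo. This geometry, like those of the minima on both sides, was optimised at B3LYP-D3(BJ)/def2-SVP in the gas phase; each of the other levels is a single point on these structures.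

How high is the barrier, and how does its value depend on the level named with it? A convention comes before any energy: unless something else is named, an energy here is an electronic energy at B3LYP-D3(BJ)/def2-SVP in the gas phase, and a barrier is counted from the separated molecules.

What does the step to each of the other levels do? For the first, set against B3LYP-D3(BJ)/def2-SVP, M06-2X/6-311+G(d,p)//B3LYP-D3(BJ)/def2-SVP moves the barrier, counted from the separated molecules, by 0.6 kcal/mol, which counts as about the same, both in electronic energy in the gas phase.

And with the other basis set attached to that name? Here, set against B3LYP-D3(BJ)/def2-SVP, M06-2X/def2-TZVP//B3LYP-D3(BJ)/def2-SVP raises the barrier, counted from the separated molecules, by 2.5 kcal/mol, both in electronic energy in the gas phase.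

One level remains. In its case, set against B3LYP-D3(BJ)/def2-SVP, ωB97X-D/def2-SVP//B3LYP-D3(BJ)/def2-SVP raises the barrier, counted from the separated molecules, by 1.1 kcal/mol, both in electronic energy in the gas phase.

Which barriers stand behind these shifts? The starting value is a barrier of 26.4 kcal/mol in electronic energy above the separated molecules at B3LYP-D3(BJ)/def2-SVP in the gas phase. The first single point yields a barrier of 27.0 kcal/mol in electronic energy above the separated molecules at M06-2X/6-311+G(d,p)//B3LYP-D3(BJ)/def2-SVP in the gas phase. Next comes a barrier of 28.9 kcal/mol in electronic energy above the separated molecules at M06-2X/def2-TZVP//B3LYP-D3(BJ)/def2-SVP in the gas phase. The list of barriers closes with a barrier of 27.5 kcal/mol in electronic energy above the separated molecules at ωB97X-D/def2-SVP//B3LYP-D3(BJ)/def2-SVP in the gas phase.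

Where does the product lie relative to the two aldehydes? The calculation finds a reaction energy of 9.7 kcal/mol in electronic energy between the separate, relaxed molecules of the two sides at B3LYP-D3(BJ)/def2-SVP in the gas phase. The same order of levels then brings a reaction energy of 5.5 kcal/mol in electronic energy between the separate, relaxed molecules of the two sides at M06-2X/6-311+G(d,p)//B3LYP-D3(BJ)/def2-SVP in the gas phase. After it stands a reaction energy of 7.2 kcal/mol in electronic energy between the separate, relaxed molecules of the two sides at M06-2X/def2-TZVP//B3LYP-D3(BJ)/def2-SVP in the gas phase. The remaining value is a reaction energy of 5.4 kcal/mol in electronic energy between the separate, relaxed molecules of the two sides at ωB97X-D/def2-SVP//B3LYP-D3(BJ)/def2-SVP in the gas phase.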